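What sits at the reacting atoms can be read off the drawing: `C/[N:6]=[CH:8]/[CH:3]=[CH:1]\[O:4][C:9](=O)C1CCCC1>>C[N:6](/[CH:8]=[CH:3]\[CH:1]=[O:4])[C:9](=O)C1CCCC1`. As drawn, from left to right, this step is a 1,5-shift of an acyl group from oxygen to nitrogen.

What does the reactant hold? It is an open chain running N6, C8, C3, C1, O4, C9. N6 carries a methyl group and is double-bonded to C8. C8 and C3 each carry one hydrogen and are joined by a single bond. C3 is double-bonded to C1, and C1 carries one hydrogen and a single bond to O4. O4 is joined to C9, the carbonyl carbon, which also bears the carbonyl oxygen and a cyclopentyl group. One end of the chain is therefore an imine, the other an enol ester.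

How do the ends of the chain stand as drawn? Across the double bond between C3 and C1, C8 and O4 lie on the same side. Across the double bond between N6 and C8, the methyl group and C3 lie on opposite sides.

Which bonds change? N6-C9 forms and O4-C9 breaks. C8-C3 rises to a double bond, and so does C1-O4. N6-C8 drops to a single bond, and so does C3-C1. The carbonyl oxygen and the cyclopentyl group stay on C9. The cyclopentyl ring counts five carbon atoms, and its bonds stand alike on both sides.

What is new in the product? N6 now bears the methyl group, C8 and the acyl carbon C9, which makes it an amide nitrogen. O4 is now the oxygen of an aldehyde at C1, and across the new double bond between C8 and C3, N6 and C1 lie on the same side.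

Both barriers are electronic energies in the gas phase, counted from the reactant at its lowest located minimum, on geometries from B3LYP-D3(BJ)/def2-SVP.

The barrier of this step: 11.8 kcal/mol at B3LYP-D3(BJ)/def2-SVP; 14.1 kcal/mol at B3LYP-D3(BJ)/def2-TZVP; the move, +2.3 kcal/mol.

Over 106 steps of the class, computed alike, that change has a median of +2.0 kcal/mol; its middle eight tenths run from +0.8 kcal/mol to +2.5 kcal/mol: this step lies inside that span.

The barrier at B3LYP-D3(BJ)/def2-SVP with the class's median added came within 1.2 kcal/mol of the barrier at B3LYP-D3(BJ)/def2-TZVP in eight of ten or more of these steps: allow for as much on a next step of the class.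

For this step the sum is 13.8 kcal/mol and the barrier at B3LYP-D3(BJ)/def2-TZVP 14.1 kcal/mol: 0.3 kcal/mol apart, within the allowance; without the median added the miss is 2.3 kcal/mol; this step is itself among the 106 steps counted.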